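`C[C:7](=[O:6])[C:10](c1ccco1)=[C:4]=[O:8].C[C:3](C(F)(F)F)=[O:9]>>C[C:7]1=[C:10](c2ccco2)[C:4](=[O:8])[O:9][C@:3](C)(C(F)(F)F)[O:6]1`

`C[C:7](=[O:6])[C:10](c1ccccn1)=[C:4]=[O:8].C[C:3](C(F)(F)F)=[O:9]>>C[C:7]1=[C:10](c2ccccn2)[C:4](=[O:8])[O:9][C@:3](C)(C(F)(F)F)[O:6]1`

One class holds both reactions shown: taken from left to right as drawn, either one is a [4+2] cycloaddition of an alpha-oxoketene with a carbonyl compound to a 1,3-dioxin-4-one.

The single change between the two reactions is the ring on C10: the 2-furyl member has a furan ring there, joined through the carbon next to the ring oxygen, and the 2-pyridyl member has a pyridine ring, joined through the carbon next to the ring nitrogen. The left-hand side of each reaction holds two separate molecules. In the ketene, C10 is bonded to the acetyl carbon C7, which bears the carbonyl oxygen O6, and is double-bonded to C4, which is double-bonded to O8. The partner, the same in both reactions, is a ketone whose carbonyl carbon C3 bears a methyl group and a trifluoromethyl group and is double-bonded to O9.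

The right-hand side holds one molecule with a six-membered ring. That ring runs O6, C7, C10, C4, O9, C3 and back to O6. It contains two new bonds, O6-C3 and C4-O9. No pair of bonded atoms on the left-hand side is parted on the right-hand side. O6-C7, C10-C4 and C3-O9 each drop to a single bond, and C7-C10 rises to a double bond.

The changed ring stands directly on C10 on both sides, and C10 is an atom whose bonds change. C7 and C4 stand next to C10. O6, O9 and C3, the remaining ring atoms of the product, lie further off.

The structures of reactants and products were optimised once, at B3LYP-D3(BJ)/def2-SVP, and both levels use them; gas phase and electronic energy are common to the four reaction energies; for both members the reaction energy is taken between the separate, relaxed molecules of the two sides, right-hand side less left-hand side; which member has the lower, that is the more negative, reaction energy is said only for differences above 1.0 kcal/mol.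

The reaction energies at M06-2X/def2-TZVP are -33.3 kcal/mol (the 2-furyl member) and -30.3 kcal/mol (the 2-pyridyl member); the 2-furyl member's reaction energy is the lower of the two, by 3.0 kcal/mol.

Taken at ωB97M-V/def2-TZVP, the reaction energy is -31.8 kcal/mol in the 2-furyl member's case and -28.7 kcal/mol in the 2-pyridyl member's; the 2-furyl member's reaction energy is the lower of the two, by 3.1 kcal/mol.

The difference, the 2-pyridyl member's reaction energy less the 2-furyl member's, is itself a reaction energy: that of a formal exchange, the 2-pyridyl member's reaction run forwards and the 2-furyl member's run backwards.

From M06-2X/def2-TZVP to ωB97M-V/def2-TZVP, +1.5 kcal/mol is the shift of the 2-furyl member's reaction energy and +1.6 kcal/mol that of the 2-pyridyl member's; the difference was +3.0 kcal/mol and becomes +3.1 kcal/mol: a change of 0.1 kcal/mol.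

For this class the count runs over 828 pairs, which draw on 470 reactions: one reaction energy shifts by 1.9 kcal/mol and a pair's difference by 0.3 kcal/mol (median sizes); in eight pairs out of ten the difference changes by 0.5 kcal/mol at most; 571 pairs can be ranked at M06-2X/def2-TZVP, and at ωB97M-V/def2-TZVP the ranking is unchanged in 531, reversed in none and lost, as too close, in 40; this pair was itself counted for the class.

For one more pair from the class, take the difference as it stands at M06-2X/def2-TZVP and use that value at ωB97M-V/def2-TZVP: eight pairs out of ten stay within 0.5 kcal/mol; of the 571 ranked pairs the ranking survives in 531; a difference changes by 0.3 kcal/mol in the median, a reaction energy on its own shifts by 1.9 kcal/mol: at least twice as much; what is measured is the change of level, not the error of either level.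

This pair's own difference changes by 0.1 kcal/mol between the two settings, within the rule's 0.5 kcal/mol; and the 2-furyl member keeps the lower reaction energy from M06-2X/def2-TZVP to ωB97M-V/def2-TZVP.

How often such an estimate holds was counted on some computed cases of the class; for further cases it may hold less often.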